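Which bonds have to be made and broken on the way from left to right in `C[c:6]1c(=O)o[cH:3][cH:2][cH:8]1.c1csc([C:7]#[CH:1])c1>>C[C@@:6]12C(=O)O[C@@H:3]([CH:2]=[CH:8]1)[C:7](c1cccs1)=[CH:1]2`: are C6-C1 and C3-C7 the whole list of new bonds?

The step drawn here, read from left to right, is a Diels-Alder reaction of a 2-pyrone with an alkyne.

Which molecules meet? The first is a pyrone, a six-membered ring of five carbons and one oxygen, with a carbonyl group on the carbon beside that oxygen. C6 stands next to the carbonyl carbon and bears a methyl group. C3 stands next to the ring oxygen and bears a hydrogen. C8 and C2 link C6 to C3, each with one hydrogen. The second molecule is a terminal alkyne: C1 bears a hydrogen, and C7 bears a thiophene ring, joined through the ring carbon next to sulfur.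

Which bonds form? Two: C6-C1 and C3-C7. None breaks. The hydrogen-bearing end of the alkyne bonds to the methyl-bearing C6, and the thiophene-bearing end bonds to C3.

What becomes of the bonds between these atoms? Written with localised double bonds, the pyrone has one at C6-C8 and one at C2-C3. C6-C8 drops to a single bond. C2-C3 drops to a single bond. C8-C2 rises to a double bond. The triple bond C1-C7 becomes a double bond.

What stands at the reacting atoms in the product? C6 has four carbon neighbours: the methyl carbon, the carbonyl carbon, C8 and C1. C3 has a hydrogen, the oxygen, C2 and C7. Three bridges of two atoms each link C6 and C3: the carbonyl carbon with the oxygen, C8 with C2, and C1 with C7.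

Barriers are heights above the separated molecules; nothing was optimised in a solvent model: the gas-phase geometries are kept, and the energy in such a model is computed on them as they are; the level is B3LYP-D3(BJ)/def2-SVP throughout, and the kind of energy is electronic.

This step's barrier stands at 19.2 kcal/mol in the gas phase and at 20.0 kcal/mol in a conductor-like polarizable continuum model of toluene: the change of medium shifts the barrier by +0.8 kcal/mol.

In the class as counted, 389 steps, the same change of medium shifts the barrier by +0.7 kcal/mol in the median, and by +0.3 kcal/mol to +1.2 kcal/mol in eight of ten; this step, itself counted, lies within that span.

Turning to a further step of this class, its barrier in the gas phase plus 0.7 kcal/mol stands for the one in the conductor-like model of toluene, in most cases within 0.5 kcal/mol, the span's greatest distance from the median; no error of a continuum model is in that margin, only the spread of the shift; the margin of this class is larger than half of its median shift (0.5 kcal/mol against 0.7 kcal/mol): in eight of ten counted steps the barrier shifts the same way, by +0.3 kcal/mol at one end and +1.2 kcal/mol at the other.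

On the present step 19.2 kcal/mol plus 0.7 kcal/mol comes out at 19.9 kcal/mol, beside 20.0 kcal/mol computed in the conductor-like model of toluene, so that 0.1 kcal/mol lies between the two, inside the margin; the barrier in the gas phase, left as it is, lies 0.8 kcal/mol from the value computed in the conductor-like model of toluene.

How often such an estimate holds was counted on some computed cases of the class; for further cases it may hold less often.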